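Three bonds change in `CO[Si:1]OC.Fc1cccc([SiH3:5])c1>>CO[SiH:1](OC)[SiH2:5]c1cccc(F)c1`: Si1-Si5 forms, Si1-H5 forms and Si5-H5 breaks. The step drawn here, read from left to right, is an insertion of a silylene into the Si-H bond of a hydrosilane. On the left, Si1 carries just its two methoxy groups, and Si5 carries the fluorophenyl ring and three hydrogens, H5 among them. On the right, Si1 holds both methoxy groups, Si5 and the former H5, while Si5 keeps its ring and two hydrogens. How high is the pass that H5 has to cross on its way from Si5 to Si1? And when a chemist quotes that height, how much depends on the kind of energy and on the method behind it?

For what comes next, the level is ωB97M-V/def2-TZVP//B3LYP-D3(BJ)/def2-SVP in the gas phase, the energies are given in electronic energy and a barrier is counted from the complex of the two partners, unless something else is named. The calculation finds a barrier of 28.2 kcal/mol above the complex of the two partners, in electronic energy at ωB97M-V/def2-TZVP//B3LYP-D3(BJ)/def2-SVP in the gas phase.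

Now the kinds of energy, one after the other. Zero-point energy is the vibrational energy a molecule holds on to even in its lowest state. With that term included, the step shows a barrier of 27.3 kcal/mol above the complex of the two partners, in electronic energy with zero-point energy at ωB97M-V/def2-TZVP//B3LYP-D3(BJ)/def2-SVP in the gas phase. Seen as a shift, the barrier, counted from the complex of the two partners, moves by 0.9 kcal/mol when electronic energy with zero-point energy takes the place of electronic energy at B3LYP-D3(BJ)/def2-SVP in the gas phase: the two values count as about the same. Enthalpy brings a barrier of 26.5 kcal/mol above the complex of the two partners, in enthalpy at ωB97M-V/def2-TZVP//B3LYP-D3(BJ)/def2-SVP in the gas phase. The barrier, counted from the complex of the two partners, falls by 1.7 kcal/mol when enthalpy takes the place of electronic energy at B3LYP-D3(BJ)/def2-SVP in the gas phase. Free energy comes next, with a barrier of 28.2 kcal/mol above the complex of the two partners, in free energy (harmonic, 1 atm) at ωB97M-V/def2-TZVP//B3LYP-D3(BJ)/def2-SVP in the gas phase. Here, the barrier, counted from the complex of the two partners, moves by 0.0 kcal/mol when free energy (harmonic, 1 atm) takes the place of electronic energy at B3LYP-D3(BJ)/def2-SVP in the gas phase: the two values count as about the same. Handling the low vibrational modes after Grimme gives a barrier of 28.1 kcal/mol above the complex of the two partners, in free energy (low modes after Grimme, 1 atm) at ωB97M-V/def2-TZVP//B3LYP-D3(BJ)/def2-SVP in the gas phase. Here again, the barrier, counted from the complex of the two partners, moves by 0.1 kcal/mol when free energy (low modes after Grimme, 1 atm) takes the place of electronic energy at B3LYP-D3(BJ)/def2-SVP in the gas phase: the two values count as about the same. Changing the standard state, harmonic treatment first, gives a barrier of 28.2 kcal/mol above the complex of the two partners, in free energy (harmonic, 1 M) at ωB97M-V/def2-TZVP//B3LYP-D3(BJ)/def2-SVP in the gas phase. With the low modes after Grimme on that same standard state, the step shows a barrier of 28.1 kcal/mol above the complex of the two partners, in free energy (low modes after Grimme, 1 M) at ωB97M-V/def2-TZVP//B3LYP-D3(BJ)/def2-SVP in the gas phase.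

Now the geometries stay put and the method changes. Set side by side, the barrier in electronic energy above the complex of the two partners in the gas phase, always with the saddle point and the minima on both sides as optimised at B3LYP-D3(BJ)/def2-SVP, comes to 31.9 kcal/mol at B3LYP-D3(BJ)/def2-SVP, 31.2 kcal/mol at M06-2X/6-311+G(d,p), 30.9 kcal/mol at M06-2X/6-31G(d), 30.0 kcal/mol at ωB97X-D/6-311+G(d,p) and 28.2 kcal/mol at ωB97M-V/def2-TZVP. Each of the other methods can also be held against the method that made the geometries. Taking them in turn, with B3LYP-D3(BJ)/def2-SVP as the reference, M06-2X/6-311+G(d,p)//B3LYP-D3(BJ)/def2-SVP moves the barrier, counted from the complex of the two partners, by no more than 0.7 kcal/mol, in electronic energy in the gas phase: the two values count as about the same. Then, with B3LYP-D3(BJ)/def2-SVP as the reference, M06-2X/6-31G(d)//B3LYP-D3(BJ)/def2-SVP moves the barrier, counted from the complex of the two partners, by no more than 1.0 kcal/mol, in electronic energy in the gas phase: the two values count as about the same. And with B3LYP-D3(BJ)/def2-SVP as the reference, ωB97X-D/6-311+G(d,p)//B3LYP-D3(BJ)/def2-SVP gives a barrier, counted from the complex of the two partners, that is 1.9 kcal/mol lower, in electronic energy in the gas phase.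

Last comes where the step leads. The product `CO[SiH](OC)[SiH2]c1cccc(F)c1` closes the path. The step has a -18.1 kcal/mol reaction energy between the minima at the two ends of the path, in electronic energy at B3LYP-D3(BJ)/def2-SVP in the gas phase. The path has a -19.0 kcal/mol reaction energy between the minima at the two ends of the path, in electronic energy at ωB97M-V/def2-TZVP//B3LYP-D3(BJ)/def2-SVP in the gas phase.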